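`CCOC(=O)[C@H:6]1[CH:2]=[N:1][CH2:9]1>>CCOC(=O)/[CH:6]=[CH:2]\[N:1]=[CH2:9]`

`COC[C@H:6]1[CH:2]=[N:1][CH2:9]1>>COC/[CH:6]=[CH:2]\[N:1]=[CH2:9]`

As drawn, from left to right, either reaction is a four-electron ring opening of a 1-azetine.

One group on one carbon is all that separates these two structures: the ethoxycarbonyl member has an ester group on C6, joined through its carbonyl carbon, and the methoxymethyl member has a methoxymethyl group on C6, joined through its methylene carbon. Each starting molecule is a four-membered ring with one nitrogen in it. Going round the ring, C6 is bonded to C2, C2 to N1 by a double bond, N1 to C9, and C9 back to C6. Both reactions make the same change: C6-C9 breaks and the ring opens. In the same step, C6-C2 rises to a double bond, N1-C9 rises to a double bond, and C2-N1 drops to a single bond. The varied group thus sits directly on an atom of the breaking bond. Each product is an open chain, with C9 as a methylene end.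

A gap is called only where it is larger than 1.0 kcal/mol; the zero of both barriers is the reactant at its lowest located minimum; the numbers compared are electronic energies in the gas phase; each structure is the one optimised at B3LYP-D3(BJ)/def2-SVP, whatever the level of its energy.

The ethoxycarbonyl member comes to a barrier of 32.9 kcal/mol at B3LYP/def2-SVP, the methoxymethyl member to one of 36.3 kcal/mol; between the two lies a gap of 3.4 kcal/mol, the ethoxycarbonyl member being the lower.

At B3LYP-D3(BJ)/def2-SVP, the ethoxycarbonyl member has a barrier of 31.6 kcal/mol and the methoxymethyl member one of 35.1 kcal/mol: the ethoxycarbonyl member has the lower one, by 3.5 kcal/mol.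

From B3LYP/def2-SVP to B3LYP-D3(BJ)/def2-SVP the ethoxycarbonyl member's barrier moves by -1.3 kcal/mol and the methoxymethyl member's by -1.2 kcal/mol: the gap (the methoxymethyl member's barrier less the ethoxycarbonyl member's) goes from +3.4 kcal/mol to +3.5 kcal/mol and so moves by 0.1 kcal/mol.

For the 399 pairs counted in this class, which 336 reactions make up, a gap moves by 0.2 kcal/mol in the median where a barrier moves by 0.3 kcal/mol (sizes alone), and by 0.8 kcal/mol or less in eight pairs of ten; 266 of the pairs have a gap that is called at B3LYP/def2-SVP: at B3LYP-D3(BJ)/def2-SVP the order is kept in 254 of these, turned round in none and too close to call in 12; the count holds this pair too.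

Where a further pair of the class comes in, what the gap is at B3LYP/def2-SVP serves as the estimate at B3LYP-D3(BJ)/def2-SVP, and 0.8 kcal/mol is what eight of ten keep within; the barriers themselves move somewhat further: 0.3 kcal/mol in the median against 0.2 kcal/mol, less than twice as far; how true either level is lies outside these numbers.

With 0.1 kcal/mol, the move of this pair's gap lies within the 0.8 kcal/mol that eight of ten keep; the ethoxycarbonyl member has the lower barrier at B3LYP/def2-SVP and at B3LYP-D3(BJ)/def2-SVP alike: the order holds.

How often such an estimate holds was counted on some computed cases of the class; for further cases it may hold less often.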